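Which bonds change in `COC(=O)[C:1]1=[CH:8][C@@H:2]2[C@@H](CC#N)C[C@H:9]1[O:5][C:6]2=O>>COC(=O)[C:1]1=[CH:9]C[C@H](CC#N)[CH:2]=[CH:8]1.O=[C:6]=[O:5]`, and what are the molecules on each side?

Begin with C2-C6 and C9-O5: these are the two bonds that break. As drawn, from left to right, this step is a retro-Diels-Alder loss of carbon dioxide from the bicyclic adduct of a 2-pyrone and an alkene.

The reactant is a bridged lactone. C2 and C9 are its bridgeheads, each with one hydrogen, and three bridges of two atoms each link them. One bridge is C8 and C1, joined by a double bond, with one hydrogen on C8 and the methyl ester group on C1. Another is the lactone bridge, which runs from C9 through O5 to the carbonyl carbon C6 and on to C2. The remaining bridge is a methylene bonded to C9 and, bonded to C2, a ring carbon that carries a cyanomethyl group.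

Two molecules stand on the product side. One is carbon dioxide, built from C6, O5 and the carbonyl oxygen of the lactone, and in it O5-C6 rises to a double bond. The other is a six-membered carbon ring with the ester group on C1 and the cyanomethyl group on the ring carbon next to C2. No new bond joins atoms that were apart in the reactant, because each pair that changes is already bonded there. C2-C8 rises to a double bond, C1-C9 rises to a double bond, and C8-C1 drops to a single bond. The four carbons C9, C1, C8 and C2 form an unbroken chain in the ring, with the single bond at its centre.

A reaction energy is the difference between the separate, relaxed molecules of the two sides; all energies are electronic energies in the gas phase; the geometries come from B3LYP-D3(BJ)/def2-SVP and stay the same at both levels. For this step the calculation gives a reaction energy of -9.7 kcal/mol at B3LYP/def2-SVP and of -4.0 kcal/mol at B3LYP-D3(BJ)/def2-SVP, a shift of +5.7 kcal/mol. Among the 384 steps counted for this class, the same change of level shifts the reaction energy by +6.2 kcal/mol in the median, by +5.5 kcal/mol to +7.2 kcal/mol in eight of ten; this step is among those counted and lies inside that span. Given a further step of the class, add 6.2 kcal/mol to the value at B3LYP/def2-SVP, and the result estimates that step's reaction energy at B3LYP-D3(BJ)/def2-SVP; 1.0 kcal/mol is the margin, as far as that span reaches from the median; the margin is on the shift between the two levels alone, not on how accurate either level is. On this step: -9.7 kcal/mol plus 6.2 kcal/mol gives -3.5 kcal/mol, where B3LYP-D3(BJ)/def2-SVP gives -4.0 kcal/mol, a gap of 0.5 kcal/mol, inside the margin.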